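Student: How far along its path does the saddle point of this step lie, and does the step go with the others of its class?

Tutor: Let us begin with the groups on the reacting atoms in `C[Si:9](C)(C)[C@@H:4]1[CH:6]=[CH:2][C:3](C(F)F)=[CH:1]1>>C[Si:9](C)(C)[C@H:6]1[CH:4]=[CH:1][C:3](C(F)F)=[CH:2]1`. On the left, C4 is the ring carbon with four single bonds: it carries one hydrogen and the trimethylsilyl group, attached through Si9. Its two ring neighbours are C6 and C1. C6, C2 and C1 each carry one hydrogen. C3 carries the difluoromethyl group and is bonded to C2 and C1, so that group sits two ring bonds away from C4 and two ring bonds away from C6. Walk round the ring on the left from C4 and you meet C6, C2, C3 and C1, then C4 again, with the double bonds at C6-C2 and C3-C1. On the right, C6 is the ring carbon with four single bonds, and it carries one hydrogen and the trimethylsilyl group. Walk round from C6 and you meet C4, C1, C3 and C2, then C6 again, with the double bonds at C4-C1 and C2-C3. Both drawn molecules have a five-membered carbon ring.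

The step drawn here, read from left to right, is a [1,5]-sigmatropic shift of a silyl group around a cyclopentadiene ring.

Now let us go through the changes one at a time. Silicon leaves one ring carbon for the carbon directly bonded to it: Si9-C4 breaks, and Si9-C6 forms. That makes one bond formed and one broken at silicon. The ring answers in the same step. C6-C2 drops to a single bond, and C3-C1 drops to a single bond. C4-C1 rises to a double bond, and C2-C3 rises to a double bond. The difluoromethyl group remains on C3 throughout, and C3 changes its double-bond partner from C1 to C2. Compare the two sides by their plain structures and you find the same sequence of groups round the ring, counted from the carbon that bears silicon; the two drawings are mirror images of each other. Those six bonds are the ones to watch along the path.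

Energies are electronic, at B3LYP-D3(BJ)/def2-SVP in the gas phase, counted from the minimum at the reactant end of the path; how far a bond has come means the share made of its change in Wiberg bond order between the path's two ends. The step has a barrier of 14.4 kcal/mol and a reaction energy of -0.1 kcal/mol. The saddle point has Si9-C6 at 2.20 Å (bond order 0.38) and Si9-C4 at 2.23 Å (bond order 0.35). On the mean the two forming and breaking bonds have come 52% of their way at the saddle point; the 209 steps of its class computed alike show a median of 51%, eight of ten between 49% and 54%: this step lies inside that span. These steps split at their median reaction energy, +1.8 kcal/mol: the half with the lower reaction energies has its saddle points at a median of 50%, the other half at 52%: in this class the bonds have come less far at the saddle points of the steps with the lower reaction energies; this step is of the half with the lower reaction energies. Taken class by class, 116 classes computed alike: the classes' saddle points lie at a median of 27% in the third with the most downhill median reaction energies (-107.7 kcal/mol to -31.9 kcal/mol), 40% in the middle third, 51% in the third at the uphill end (-6.0 kcal/mol to +37.8 kcal/mol); this step's class, at +1.8 kcal/mol, belongs to the last third; for related steps textbooks know this direction, the more downhill the earlier the saddle point, as the Hammond postulate. In this step's class the bonds have come within 3 points of the class's median in eight of ten or more of the steps: so much to allow for on a next step of the class; less far the lower that next step's reaction energy.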